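In `[CH:3]#[N+:7][O-:5].C[C:4]1=[CH:2]CCC1=O>>C[C@@:4]12C(=O)CC[C@@H:2]1[CH:3]=[N:7][O:5]2`, C4 of the alkene bears a methyl group and the ketone carbonyl carbon, its partner C2 bears one hydrogen and a ring methylene group, and C3 of the nitrile oxide bears one hydrogen. The step drawn here, read from left to right, is a 1,3-dipolar cycloaddition of a nitrile oxide to an alkene. The nitrile oxide is an open chain of three heavy atoms, C3, N7 and O5, with a triple bond C3-N7, a formal positive charge on N7 and a formal negative charge on O5. The alkene is a cyclopentenone: a five-membered ring that holds the ketone group, two methylene groups and the double bond C2-C4. The right-hand side is one molecule of two fused five-membered rings that share C2-C4, and the new ring runs through C4, C2, C3, N7 and O5. Two bonds form: C3-C2 links the nitrile oxide carbon to the hydrogen-bearing alkene carbon, and O5-C4 links the oxygen to the methyl-bearing alkene carbon. C2-C4 drops to a single bond. C3-N7 is drawn as a double bond on the right, and N7 and O5 carry no formal charge there. C2 and C4 are both drawn as stereocentres in the product. Only the level of the energy changes: the geometries are those of B3LYP-D3(BJ)/def2-SVP; a reaction energy is the difference between the separate, relaxed molecules of the two sides; all energies are electronic energies in the gas phase. For this step the calculation gives a reaction energy of -36.2 kcal/mol at B3LYP-D3(BJ)/def2-SVP and of -32.0 kcal/mol at B3LYP-D3(BJ)/def2-TZVP, a shift of +4.2 kcal/mol. In this class, with 1,539 steps counted, the median shift is +4.4 kcal/mol and eight of ten fall between +3.3 kcal/mol and +5.6 kcal/mol; among those counted, this step lies inside that span. For a further step of this class, add 4.4 kcal/mol to the value at B3LYP-D3(BJ)/def2-SVP, and the result estimates its reaction energy at B3LYP-D3(BJ)/def2-TZVP, usually to within 1.2 kcal/mol (how far the span above reaches from its median); such a margin covers the move from one level to the other and says nothing of the error left at the second. This step by the rule: -36.2 kcal/mol plus 4.4 kcal/mol comes to -31.8 kcal/mol; the calculation at B3LYP-D3(BJ)/def2-TZVP has -32.0 kcal/mol, a gap of 0.2 kcal/mol, inside the margin.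

How often such an estimate holds was counted on some computed cases of the class; for further cases it may hold less often.

On the same geometries the more reliable ωB97M-V/def2-TZVP gives this step a reaction energy of -42.7 kcal/mol.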